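In `CS[C:3](=[S:8])[O:5][CH2:1][CH2:6]F>>CS[C:3]([SH:8])=[O:5].F[CH:6]=[CH2:1]` one bond has to be made, H6-S8, and two have to be broken, H6-C6 and C1-O5. The step drawn here, read from left to right, is a Chugaev elimination. The reactant, `CS[C:3](=[S:8])[O:5][CH2:1][CH2:6]F`, is a xanthate, an ester of dithiocarbonic acid. Its thiocarbonyl carbon, C3, carries three heteroatoms: the sulfur S8, joined by a double bond; the oxygen O5, joined by a single bond; and the sulfur of a methylthio group, which stands outside the list of changing bonds. O5 links C3 to a chain of two carbons. C1 is the methylene carbon bonded to O5, and it is bonded in turn to C6. C6 bears one fluorine and two hydrogens, and H6 is one of those two hydrogens. The sulfur that takes up H6 and the carbon that gives it up are therefore linked through C3, O5 and C1. At the saddle point the reacting atoms S8, C3, O5, C1, C6 and H6 form a ring of six atoms. H6 leaves C6 for S8, and C1-O5 breaks, so one molecule gives two. In the same step C6-C1 rises to a double bond, O5-C3 rises to a double bond, and C3-S8 drops to a single bond. One product, `CS[C:3](=[O:5])[SH:8]`, has a carbonyl group at C3 and a thiol group at S8, with the methylthio group still in place. The other, `[CH2:1]=[CH:6]F`, is fluoroethene, whose C6 keeps the fluorine and one hydrogen. Gas phase, electronic energies, barriers from the reactant at its lowest located minimum; the geometries come from B3LYP-D3(BJ)/def2-SVP. The barrier of this step: 44.0 kcal/mol at B3LYP-D3(BJ)/def2-SVP; 42.2 kcal/mol at B3LYP-D3(BJ)/def2-TZVP; the move, -1.8 kcal/mol. Over 105 steps of the class, computed alike, that change has a median of -1.6 kcal/mol; its middle eight tenths run from -2.3 kcal/mol to -1.0 kcal/mol: this step lies inside that span. In eight of ten or more of these steps the class's median, added to the barrier at B3LYP-D3(BJ)/def2-SVP, gave the barrier at B3LYP-D3(BJ)/def2-TZVP to within 0.7 kcal/mol: on a next step of the class computed alike allow for that much. For this step too the sum came within the allowance: 42.4 kcal/mol, 0.2 kcal/mol from its barrier at B3LYP-D3(BJ)/def2-TZVP; taken as it is, the barrier at B3LYP-D3(BJ)/def2-SVP misses that at B3LYP-D3(BJ)/def2-TZVP by 1.8 kcal/mol; this step is one of the 105 steps counted.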